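Take a look at the two partners on the board before you touch any energy. One is `Cl[C:7]#[N+:3][O-:4]`: a short chain of C7, N3 and O4, with a chlorine on C7 at one end, a formal negative charge on O4 at the other, and a formal positive charge on N3 in the middle. The other is `CO[C:9]1=[CH:5]CCC1=O`: a ring of five atoms with a double bond between C9 and C5. What sits on those two carbons? C9 bears a methoxy group and is bonded to the ketone carbon of the ring. C5 bears a hydrogen and is bonded to a ring methylene.

Each end of the chain can reach each end of the double bond, and that gives you a fork. On path 2, C7-C5 forms and O4-C9 forms: `Cl[C:7]#[N+:3][O-:4].CO[C:9]1=[CH:5]CCC1=O>>CO[C@@:9]12C(=O)CC[C@@H:5]1[C:7](Cl)=[N:3][O:4]2`. On path 1, C7-C9 forms and O4-C5 forms: `Cl[C:7]#[N+:3][O-:4].CO[C:9]1=[CH:5]CCC1=O>>CO[C@:9]12C(=O)CC[C@H:5]1[O:4][N:3]=[C:7]2Cl`. Notice what the two paths share. C5-C9 drops to a single bond and N3-C7 drops from a triple to a double bond on either path, and at each transition state the reacting atoms form a ring of five atoms. What differs is which end of the chain lands on which carbon. Path 2 leaves C9 carrying two oxygens, the methoxy oxygen and O4. Path 1 leaves C9 carrying the methoxy oxygen and C7.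

What would you expect from the structures alone? The forecaster reasoned that the methoxy group on C9 would push electron density toward C5, and that the ketone would pull it back. The forecaster judged that these two effects would partly cancel. The forecaster thought that a carbon bearing two oxygens would be stabilised on path 2. The forecaster argued that the small O4 should go on the substituted C9 and the chlorine-bearing C7 on the open C5. The forecaster reasoned that path 1 would force the large carbon end onto C9 for little electronic reward. The forecaster expected that path 2 would have the lower barrier, and it guessed a size for the gap between the two.

What follows is electronic energy at ωB97M-V/def2-TZVP on geometries from B3LYP-D3(BJ)/def2-SVP in the gas phase wherever nothing else is named, with each barrier counted from the separated molecules. On the order of the two paths, the blind forecast that path 2 would have the lower barrier holds: the barrier in electronic energy above the separated molecules at ωB97M-V/def2-TZVP//B3LYP-D3(BJ)/def2-SVP in the gas phase on path 1, 10.9 kcal/mol, is higher than that on path 2, 7.6 kcal/mol. The blind forecast of 3.0 kcal/mol for the gap by which path 2 would lie below the other, both barriers taken in electronic energy above the separated molecules at ωB97M-V/def2-TZVP//B3LYP-D3(BJ)/def2-SVP in the gas phase, came out 0.3 kcal/mol too small, which counts as a hit. Path 2 is favoured over path 1, of the paths computed. Put as a single figure, the barrier in electronic energy above the separated molecules at ωB97M-V/def2-TZVP//B3LYP-D3(BJ)/def2-SVP in the gas phase of path 2 lies 3.3 kcal/mol below that of path 1.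

Now walk to each transition state. Where do the changing bonds stand when the energy peaks? The bond orders are of Wiberg's kind, in the IAO basis, at B3LYP-D3(BJ)/def2-SVP. Path 2 reaches its saddle point with 2.28 Å for C7-C5 and 2.70 Å for O4-C9 at the transition state of path 2. In terms of bonding, C7-C5 stands at 23% of its change in bond order, and O4-C9 stands at 10% of its change in bond order. Turn now to path 1, whose saddle point has 2.25 Å for C7-C9 and 2.26 Å for O4-C5 at the transition state of path 1. There, C7-C9 stands at 26% of its change in bond order, and O4-C5 stands at 27% of its change in bond order. And where do these structures lie along the way to the products? The transition state is early in both paths.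

What about the two products themselves? The reaction energy in electronic energy between the separate, relaxed molecules of the two sides at ωB97M-V/def2-TZVP//B3LYP-D3(BJ)/def2-SVP in the gas phase on path 2, -57.7 kcal/mol, is lower than that on path 1, -51.0 kcal/mol.

One last question for you: what do the two paths show at the level of the geometries? The barrier in electronic energy above the separated molecules at B3LYP-D3(BJ)/def2-SVP in the gas phase on path 2, 0.1 kcal/mol, is lower than that on path 1, 5.9 kcal/mol.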